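`C1C[C@H:7]2[N:5]=[N:8][C@@H:6]1[CH:3]=[N:2]2`

Which bonds have to be made and broken here: is it C6-N8 and N5-C7? Read them off the step: `C1C[C@H:7]2[N:5]=[N:8][C@@H:6]1[CH:3]=[N:2]2>>C1C[CH:7]=[N:2][CH:3]=[CH:6]1.[N:8]#[N:5]`. The step drawn here, read from left to right, is a retro-Diels-Alder loss of dinitrogen from the bicyclic adduct of an azine and an alkene. Yes, C6-N8 and N5-C7 are the two that break, and no atoms that stood apart become bonded. What is the reactant? A bicyclic system with C6 and C7 at its bridgeheads, joined by three two-atom bridges: N5 double-bonded to N8, C3 double-bonded to N2, and a pair of methylene groups. What sits at the reacting atoms? C6 bears one hydrogen, N8, C3 and a methylene; C7 bears one hydrogen, N5, N2 and the other methylene. What is new on the right? A six-membered ring with N2 as its one nitrogen: C6-C3 rises to a double bond, C7-N2 rises to a double bond, N2-C3 drops to a single bond, and N8-N5 rises to a triple bond in free dinitrogen. The geometries come from B3LYP-D3(BJ)/def2-SVP; the barriers, electronic energies in the gas phase, count from the reactant at its lowest located minimum. 7.7 kcal/mol at B3LYP-D3(BJ)/def2-SVP, 11.4 kcal/mol at ωB97M-V/def2-TZVP: this step's barrier moves by +3.7 kcal/mol between the two. Eight of ten of the 376 steps of its class computed alike show a move between +2.8 kcal/mol and +3.8 kcal/mol, with a median of +3.3 kcal/mol: this step lies inside that span. Take the barrier at B3LYP-D3(BJ)/def2-SVP of a next step computed alike and add the median of its class; the barrier at ωB97M-V/def2-TZVP should lie within 0.5 kcal/mol of that: of the steps counted, eight of ten or more bear that out. With nothing added this step's barriers at B3LYP-D3(BJ)/def2-SVP and at ωB97M-V/def2-TZVP lie 3.7 kcal/mol apart; once the median is added the distance is 0.4 kcal/mol (the sum: 11.0 kcal/mol): within the allowance. This step is one of the 376 steps counted.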